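`CC(=O)[C@H:6]([CH2:8]c1ccccc1)[O:7][CH:3]=[O:1]>>CC(=O)/[CH:6]=[CH:8]/c1ccccc1.[O:7]=[CH:3][OH:1]`

`CC(=O)[C@@H:6]([CH2:8]C(C)C)[O:7][CH:3]=[O:1]>>CC(=O)/[CH:6]=[CH:8]/C(C)C.[O:7]=[CH:3][OH:1]`

Taken from left to right as drawn, each of the two reactions is an ester pyrolysis (syn elimination of an acid from a carboxylic or carbonic ester).

The phenyl member and the isopropyl member share one plan: a single molecule on the left-hand side, two molecules on the right-hand side, and the same named atoms changing their bonds. On the left stands a formate ester. C6 carries an acetyl group and the ester oxygen O7, O7 is joined to the formyl carbon C3, whose double bond runs to O1, and the neighbouring methylene carbon C8 carries H8. On the right stand formic acid and an enone with a trans double bond between C6 and C8. The right-hand side has one new single bond, H8-O1. Gone are C6-O7 and H8-C8. C8-C6 rises to a double bond, O7-C3 rises to a double bond, and C3-O1 drops to a single bond. The one group that is changed is the substituent on C8: phenyl in the phenyl member, isopropyl in the isopropyl member. On both sides it sits directly on C8, an atom whose bonds change, and next to C6. On the right it stands at one end of the new double bond, with the acetyl group at the other, and the formic acid carries none of it.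

Either member's reaction energy is a difference between the separate, relaxed molecules of the two sides: right-hand side less left-hand side; lower means more negative or less positive, and a lower member is named only where the two differ by more than 1.0 kcal/mol; only the medium changes; the reaction energies stay electronic and at B3LYP-D3(BJ)/def2-SVP; the same structures, those optimised in the gas phase, are used in both media.

In the gas phase the reaction energy of the phenyl member is 13.8 kcal/mol and that of the isopropyl member 16.8 kcal/mol; the two differ by 3.0 kcal/mol, with the phenyl member the lower.

In a conductor-like polarizable continuum model of toluene, 11.4 kcal/mol is computed as the reaction energy of the phenyl member, 14.5 kcal/mol as that of the isopropyl member: the phenyl member is lower in reaction energy by 3.1 kcal/mol.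

On paper, the isopropyl member's reaction forwards and the phenyl member's backwards add up to an exchange, whose energy is the isopropyl member's reaction energy less the phenyl member's.

As the medium changes, the phenyl member's reaction energy shifts by -2.4 kcal/mol, the isopropyl member's by -2.3 kcal/mol; that takes the difference from +3.0 kcal/mol to +3.1 kcal/mol: a change of 0.1 kcal/mol.

From 220 reactions of this class 204 pairs were formed and counted: a pair's difference changes by a median of 0.2 kcal/mol, against 1.7 kcal/mol for a reaction energy alone, both as sizes; in eight pairs out of ten the change is 0.4 kcal/mol or less; 128 pairs can be ranked in the gas phase, and in the conductor-like model of toluene the ranking is unchanged in 124, reversed in none and lost, as too close, in 4; this pair was itself counted for the class.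

On a further pair from this class, carry the difference in the gas phase over unchanged; eight times out of ten the difference in the conductor-like model of toluene lies within 0.4 kcal/mol of that; the ranking is kept in 124 of 128 ranked pairs; one reaction energy alone shifts by 1.7 kcal/mol in the median, at least double the 0.2 kcal/mol of a difference; agreement between the two settings is counted; the accuracy of the continuum model is a separate matter.

Held against that rule, this pair's difference changes by 0.1 kcal/mol, within the rule's 0.4 kcal/mol; the phenyl member stays the lower member, in the gas phase and in the conductor-like model of toluene.

How often such an estimate holds was counted on some computed cases of the class; for further cases it may hold less often.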